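Which bond of this ring gives way ahead of the other, and how high is the climb?

Let us begin with the drawing: `O=[c:3]1[o:8][c:7](-c2ccc(OC(F)(F)F)cc2)[n:5][s:1]1>>O=[C:3]=[O:8].FC(F)(F)Oc1ccc([C:7]#[N+:5][S-:1])cc1`. Read the ring atom by atom. C7 carries the aryl ring, whose para position bears the trifluoromethoxy group, and C7 is joined to O8 and N5. C3 carries the carbonyl oxygen outside the ring and is joined to O8 and S1. S1 is bonded to N5, and that closes a five-membered ring. The two bonds that break are C7-O8 and S1-C3. On the right of the arrow, C3 and O8 sit in carbon dioxide, while C7, N5 and S1 make up a chain attached to the aryl ring. The step drawn here, read from left to right, is a loss of carbon dioxide from a 1,3,4-oxathiazol-2-one to a nitrile sulfide.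

The forecaster reasoned that the aryl group on C7 would support positive charge as C7-O8 stretched. It reasoned that a lead by S1-C3 would leave a cation on C3 with nothing to stabilize it, a mistaken premise, since lone pairs on the attached oxygens would stabilize such a cation. The forecaster concluded that C7-O8 should go ahead of S1-C3. It expected a single stage, since the partly cleaved ring should have no reason to pause. The forecaster expected the products to lie near the reactant in energy, so the transition state should be central. The forecaster thought the weak sulfur-carbon bond would keep the barrier in check, while two bonds would still have to break.

Now let us walk along the path from the reactant end. The level is B3LYP-D3(BJ)/def2-SVP in the gas phase and the energies are given in electronic energy, unless something else is named; a barrier is counted from the minimum at the reactant end of the path. By bond order is meant the Wiberg bond order in the IAO basis.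

Watch C7-O8 and S1-C3 on this stretch: 27% into the stretch of the path in which the bonds change, the electronic energy at B3LYP-D3(BJ)/def2-SVP in the gas phase stands at 26.8 kcal/mol above the minimum at the reactant end of the path; C7-O8 is 1.78 Å long (bond order 0.61), S1-C3 is 2.02 Å long (0.76).

Where does the transition state lie? The transition state lies at 49% of the stretch of the path in which the bonds change. The blind forecast that the transition state would be central does not hold: judged by how far the bond changes have come, the transition state is late.

Do C7-O8 and S1-C3 change together or one after the other? C7-O8 is half changed at 33% of the stretch of the path in which the bonds change, and S1-C3 is half changed at 48% of that stretch. As for the sequence, the blind forecast that C7-O8 would change before S1-C3 along the path holds: along the path C7-O8 changes before S1-C3. Concerning the shape of the path, the forecast that the path would run in one stage holds: along the path the bonds change in one stage.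

How high is the climb? It comes out as a barrier in electronic energy above the minimum at the reactant end of the path at B3LYP-D3(BJ)/def2-SVP in the gas phase that comes to 34.4 kcal/mol. Beside it stands a barrier in electronic energy above the minimum at the reactant end of the path at ωB97M-V/def2-TZVP//B3LYP-D3(BJ)/def2-SVP in the gas phase that comes to 42.1 kcal/mol. The blind forecast of 34.0 kcal/mol for the barrier in electronic energy above the minimum at the reactant end of the path at B3LYP-D3(BJ)/def2-SVP in the gas phase was 0.4 kcal/mol too low, which counts as a hit.

Look once more at C7-O8 and S1-C3: 50% into the stretch of the path in which the bonds change, the electronic energy at B3LYP-D3(BJ)/def2-SVP in the gas phase stands at 34.3 kcal/mol above the minimum at the reactant end of the path; C7-O8 is 2.06 Å long (bond order 0.26), S1-C3 is 2.22 Å long (0.50).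

At 50% of that stretch the path is not yet at its end: the energy there lies 25.4 kcal/mol above the minimum at the product end of the path. The calculation gives an 8.9 kcal/mol reaction energy in electronic energy between the minima at the two ends of the path at B3LYP-D3(BJ)/def2-SVP in the gas phase. At this level and between these minima, the products lie higher than the forecaster expected when it placed them near the reactant. This step's reaction energy is better taken from ωB97M-V/def2-TZVP, which on the same geometries gives +17.9 kcal/mol.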